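What did the forecaster have to go on? Only the drawing of `C[C:8](=[CH2:7])[O:5][CH2:4]/[CH:3]=[CH:6]/c1ccoc1` and of `C[C:8]([CH2:7][C@H:6](c1ccoc1)[CH:3]=[CH2:4])=[O:5]`, the bonds that change, the boat shape of the ring of six reacting atoms, and the question put to it. It had no energy, no optimised distance and no bond order.

The drawn structures already say which bonds are at stake. O5-C4 breaks. C7-C6 forms. C8 carries a methyl group, and C6 carries the furan ring. How these changes are shared out at the saddle point cannot be seen in a drawing, and here the forecaster had to reason.

The forecaster reasoned that the methyl group on C8 would help the developing carbonyl group and would bring the barrier down somewhat against an unsubstituted ether. It thought that the boat arrangement should cost extra energy against a chair, and its guessed barrier was built on that chair estimate plus a penalty. For the geometry, the forecaster argued that the furan ring on C6 could stabilise whatever radical or cationic character develops there. From this it expected the forming carbon-carbon contact to stay rather long, and it expected the breaking carbon-oxygen bond to be somewhat stretched. As to the position of the saddle point, the forecaster judged that both bonds would stand about midway in bond order, and it expected the release of energy on making the ketone to keep the transition state from drifting toward the product side.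

What has to be known first? Whether the stationary point is a true saddle point, and what moves in it. The optimised structure has a single imaginary frequency of 374i cm-1, and O5-C4 makes up 61% of the stretching of the two forming and breaking bonds in the imaginary mode.

Next, how long is the new contact? The saddle point shows C7-C6 measuring 2.46 Å at the transition state, against C7-C6 measuring 1.55 Å at the product end of the path. The blind forecast of 2.35 Å for C7-C6 at the transition state came out 0.11 Å too short, which counts as a hit.

And the bond that is given up? It starts with O5-C4 measuring 1.42 Å at the reactant end of the path, and the optimised saddle point has O5-C4 measuring 2.02 Å at the transition state. On this second distance, the forecast of 1.95 Å for O5-C4 came out 0.07 Å too short, which counts as a hit.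

On what common scale can the two bonds be set side by side? A word on terms comes here: by bond order is meant the Wiberg bond order in the IAO basis, by charge the IAO charge, at B3LYP-D3(BJ)/def2-SVP. On that scale the structure has C7-C6 with a bond order of 0.27 at the transition state and O5-C4 with a bond order of 0.36. How far along is each? C7-C6 has covered 28% of the way to its product bond order, while O5-C4 has covered 63% of the way to its product bond order. Against the guess that both bonds would stand about midway, C7-C6 falls short of that point and O5-C4 has gone past it. What of the four bonds that only change their order? The ring holds C8-O5 with a bond order of 1.39, C4-C3 with a bond order of 1.46 and C7-C8 with a bond order of 1.48, and with them C3-C6 with a bond order of 1.44. Does charge collect anywhere as O5-C4 opens? The oxygen goes from -0.34 e on O5 at the reactant end of the path to -0.45 e on O5 at the transition state.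

Where does that place the saddle point between the two ends? The answer needs both bonds at once: on average the two forming and breaking bonds stand at 45% of their change in bond order. The blind forecast that the transition state would be central holds: the transition state is central.

Only the energy remains, and before any value a convention must be fixed: the level is ωB97M-V/def2-TZVP//B3LYP-D3(BJ)/def2-SVP in the gas phase and the energies are given in electronic energy, unless something else is named; a barrier is counted from the reactant at its lowest located minimum. Where does the path end? The product side comes with a -16.4 kcal/mol reaction energy in electronic energy between the separate, relaxed molecules of the two sides at ωB97M-V/def2-TZVP//B3LYP-D3(BJ)/def2-SVP in the gas phase. How does a surrounding medium act on the height? In the calculation, going from the gas phase to a conductor-like polarizable continuum model of acetonitrile at B3LYP-D3(BJ)/def2-SVP, in electronic energy, lowers the barrier, counted from the reactant at its lowest located minimum, by 1.7 kcal/mol. How does the height depend on the functional chosen? One answer is a 29.5 kcal/mol barrier in electronic energy above the reactant at its lowest located minimum at B3LYP-D3(BJ)/def2-SVP in the gas phase. Another is a 38.1 kcal/mol barrier in electronic energy above the reactant at its lowest located minimum at M06-2X/def2-TZVP//B3LYP-D3(BJ)/def2-SVP in the gas phase. The value to be judged is a 36.4 kcal/mol barrier in electronic energy above the reactant at its lowest located minimum at ωB97M-V/def2-TZVP//B3LYP-D3(BJ)/def2-SVP in the gas phase. Regarding that height, the blind forecast of 30.0 kcal/mol for the barrier in electronic energy above the reactant at its lowest located minimum at ωB97M-V/def2-TZVP//B3LYP-D3(BJ)/def2-SVP in the gas phase came out 6.4 kcal/mol too low.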